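The methoxycarbonyl member: `COC(=O)[C@:9]12C[C@](C)([N+](=O)[O-])[C@H:5]([CH:6]=[N:3]1)[N:4]=[N:1]2>>COC(=O)[C:9]1=[N:3][CH:6]=[CH:5][C@@](C)([N+](=O)[O-])C1.[N:4]#[N:1]`. The methyl member: `C[C@]1([N+](=O)[O-])C[C@@:9]2(C)[N:3]=[CH:6][C@@H:5]1[N:4]=[N:1]2>>C[C@]1([N+](=O)[O-])C[C:9](C)=[N:3][CH:6]=[CH:5]1.[N:4]#[N:1]`.

Read from left to right, both reactions drawn here are of one class: each is a retro-Diels-Alder loss of dinitrogen from the bridged adduct of an azine and an alkene or allene.

Common to the methoxycarbonyl member and the methyl member is a bicyclic skeleton with C5 and C9 as its bridgeheads. Three bridges of two atoms each join these bridgeheads. One is N1-N4, a nitrogen-nitrogen double bond, with N1 on C9 and N4 on C5. The second runs from C5 through C6 and N3 to C9, with a carbon-nitrogen double bond between C6 and N3. The third is a carbon bridge: a methylene group on C9 and a quaternary carbon on C5 that carries a methyl group and a nitro group. Two bonds break, C9-N1 and N4-C5, and the N1-N4 bridge leaves as dinitrogen, with a triple bond between its two atoms. In the ring that remains, C9-N3 rises to a double bond, C5-C6 rises to a double bond, and C6-N3 drops to a single bond. The carbon bridge takes no part in these changes, although its quaternary carbon stands next to C5. The one group that differs sits on C9, an atom that loses a bond: the methoxycarbonyl member has an ester group there, attached through its carbonyl carbon, and the methyl member has a methyl group. The products are dinitrogen and a six-membered ring of five carbons and one nitrogen, in which the varied group remains on C9.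

All barriers here come from one level, B3LYP-D3(BJ)/def2-SVP, in the gas phase; for either member a barrier is the height above the reactant at its lowest located minimum; at 1.0 kcal/mol or less a gap counts as too close to call; both kinds of energy rest on the geometries computed at B3LYP-D3(BJ)/def2-SVP, and the harmonic frequencies are computed there too; 298.15 K and 1 atm, ideal gas, are the conditions of the free energies. In electronic energy the calculation gives 5.9 kcal/mol for the methoxycarbonyl member and 7.0 kcal/mol for the methyl member: the methoxycarbonyl member has the lower barrier, by 1.1 kcal/mol. In free energy, the methoxycarbonyl member has a barrier of 3.8 kcal/mol and the methyl member one of 4.5 kcal/mol; at 0.7 kcal/mol apart the two are too close to call. From electronic energy to free energy the methoxycarbonyl member's barrier moves by -2.1 kcal/mol and the methyl member's by -2.5 kcal/mol; the gap, the methyl member's barrier less the methoxycarbonyl member's, goes from +1.1 kcal/mol to +0.7 kcal/mol: a move of 0.4 kcal/mol. Among 416 counted pairs that 385 reactions of the class form, the sizes of the moves have these medians: 2.2 kcal/mol for a barrier, 0.1 kcal/mol for a gap; for eight of ten gaps the move is 0.3 kcal/mol or less; the order that is called in electronic energy, in 71 pairs, stands in free energy in 44, is turned round in none and is too close to call in 27; this pair is one of those counted. For a further pair of this class, the estimate of the gap in free energy is the gap in electronic energy, to within 0.3 kcal/mol in eight cases of ten; a single barrier is another matter: its median move, 2.2 kcal/mol, is at least twice the gap's, 0.1 kcal/mol; how true the harmonic treatment is lies outside these numbers. This pair's gap moves by 0.4 kcal/mol, beyond the allowance of 0.3 kcal/mol; the order of the two is called in electronic energy and too close to call in free energy.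

How often such an estimate holds was counted on some computed cases of the class; for further cases it may hold less often.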